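`COC(=O)[C:1](C#N)=[N+:4]=[N-:3].CC[C:6]#[CH:8]`

C1-C6 and N3-C8 form on one path, C1-C8 and N3-C6 on the other: those four bonds are what you will watch in this case. Let us see where the atoms come from. In `COC(=O)[C:1](C#N)=[N+:4]=[N-:3]` you have C1, carrying the cyano group and the ester group and joined to N4, and N4 is joined in turn to the terminal N3. N4 has the formal positive charge and N3 the formal negative charge. In `CC[C:6]#[CH:8]` the triple bond runs between C6, which carries the ethyl group, and C8, which carries a hydrogen.

What is the fork? C1 and N3 are the two ends of the diazo unit, and each of them has to bond to one carbon of the triple bond. There are two ways to pair them. If the substituted carbon, C6, bonds to C1, you are on the substituted carbon at carbon path, `COC(=O)[C:1](C#N)=[N+:4]=[N-:3].CC[C:6]#[CH:8]>>CC[C:6]1=[CH:8][N:3]=[N:4][C@:1]1(C#N)C(=O)OC`. If C6 bonds to N3 and C8 bonds to C1, you are on the substituted carbon at nitrogen path, `COC(=O)[C:1](C#N)=[N+:4]=[N-:3].CC[C:6]#[CH:8]>>CC[C:6]1=[CH:8][C@@:1](C#N)(C(=O)OC)[N:4]=[N:3]1`.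

What do the two routes share? C1-N4 drops to a single bond on both, and C6-C8, a triple bond in the alkyne, is a double bond in the ring. Each product has a ring of five atoms with no formal charges left, and C1 keeps its cyano group and its ester group. The two rings are isomers. They differ in the neighbours: in one, C1 sits next to the ethyl-bearing C6, and in the other, C1 sits next to C8 with its hydrogen.

Two questions are open. How far have the new bonds come at each transition state, and what barrier does each path show? To follow the bonds you need a measure, and here bond orders are Wiberg bond orders in the IAO basis, at B3LYP-D3(BJ)/def2-SVP. In both transition states the reacting atoms form a ring of five atoms, and in both the ester carbonyl group is s-trans to the reacting C1-N4 double bond.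

Take the substituted carbon at carbon path. How long are its new bonds? The optimised structure has 2.33 Å for C1-C6 and 2.09 Å for N3-C8 at the transition state of the substituted carbon at carbon path. And in terms of bond order? C1-C6 has covered 27% of the way to its product bond order, and N3-C8 has covered 33% of the way to its product bond order.

Now turn to the substituted carbon at nitrogen path. Its saddle point has 2.23 Å for C1-C8 and 2.17 Å for N3-C6 at the transition state of the substituted carbon at nitrogen path. C1-C8 has covered 30% of the way to its product bond order, and N3-C6 has covered 30% of the way to its product bond order.

Where do these two structures lie on the way from the starting molecules to the rings? In the calculation, the transition state is early in both paths.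

Now you are ready for the energies, and you need one convention for them: unless something else is named, an energy here is an electronic energy at ωB97M-V/def2-TZVP on geometries from B3LYP-D3(BJ)/def2-SVP in the gas phase, and a barrier is counted from the separated molecules. What barrier does each path show? Set the two paths side by side, and the barrier in electronic energy above the separated molecules at ωB97M-V/def2-TZVP//B3LYP-D3(BJ)/def2-SVP in the gas phase on the substituted carbon at nitrogen path, 21.5 kcal/mol, and that on the substituted carbon at carbon path, 21.4 kcal/mol, are about the same. How wide is the gap? The barrier in electronic energy above the separated molecules at ωB97M-V/def2-TZVP//B3LYP-D3(BJ)/def2-SVP in the gas phase of the substituted carbon at carbon path and that of the substituted carbon at nitrogen path lie 0.1 kcal/mol apart, which counts as about the same. Which path comes out in front, then? The substituted carbon at carbon path and the substituted carbon at nitrogen path lie too close to name a winner.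

What about the two rings themselves? The reaction energy in electronic energy between the separate, relaxed molecules of the two sides at ωB97M-V/def2-TZVP//B3LYP-D3(BJ)/def2-SVP in the gas phase on the substituted carbon at nitrogen path, -43.2 kcal/mol, and that on the substituted carbon at carbon path, -43.3 kcal/mol, are about the same.

One last comparison is for you to set beside these: the barrier in electronic energy above the separated molecules at B3LYP-D3(BJ)/def2-SVP in the gas phase on the substituted carbon at carbon path, 15.2 kcal/mol, is lower than that on the substituted carbon at nitrogen path, 16.4 kcal/mol.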